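Two bonds to make in `C=CC[N:9]=[N+:3]=[N-:2].C/[CH:8]=[CH:6]/[N+](=O)[O-]>>C=CC[N:9]1[N:3]=[N:2][C@@H:6]([N+](=O)[O-])[C@@H:8]1C`: N9-C8 and N2-C6. I read off the ends. N9 carries the allyl group, N2 is the open end of the chain, and N3 stands between them. C8 carries the methyl group, C6 carries the nitro group, and these two carbons share a double bond. So N9 goes to the methyl-bearing carbon and N2 goes to the nitro-bearing carbon. C8-C6 drops to a single bond, and so does N9-N3. The allyl double bond stands as drawn on both sides. The product holds a ring of five atoms: N9, N3, N2, C6 and C8. That settles the connectivity.

The step drawn here, read from left to right, is a 1,3-dipolar cycloaddition of an azide to an alkene.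

Now the structures behind the energies. The saddle point and the minima on both sides were optimised at B3LYP-D3(BJ)/def2-SVP. Every other level is a single point on those geometries. I have three questions. How high is the barrier at the level of the geometries? What does each other level give? How far does each stand from the level of the geometries?

The level is B3LYP-D3(BJ)/def2-SVP in the gas phase, the energies are given in electronic energy and a barrier is counted from the separated molecules, unless something else is named. I begin there and write down a barrier of 8.7 kcal/mol at B3LYP-D3(BJ)/def2-SVP in the gas phase, in electronic energy, above the separated molecules. Now the single points, one at a time. The calculation at the next level yields a barrier of 17.4 kcal/mol at B3LYP/6-31G(d)//B3LYP-D3(BJ)/def2-SVP in the gas phase, in electronic energy, above the separated molecules. Then I keep the name of the geometries' level and change its basis set alone. That gives a barrier of 14.4 kcal/mol at B3LYP-D3(BJ)/def2-TZVP//B3LYP-D3(BJ)/def2-SVP in the gas phase, in electronic energy, above the separated molecules. One more change, to another functional on that basis set. Here I note a barrier of 15.7 kcal/mol at ωB97M-V/def2-TZVP//B3LYP-D3(BJ)/def2-SVP in the gas phase, in electronic energy, above the separated molecules.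

What about the two ends of the step? I take the levels in the same order. I start with a reaction energy of -27.9 kcal/mol at B3LYP-D3(BJ)/def2-SVP in the gas phase, in electronic energy, between the separate, relaxed molecules of the two sides. Next comes a reaction energy of -19.8 kcal/mol at B3LYP/6-31G(d)//B3LYP-D3(BJ)/def2-SVP in the gas phase, in electronic energy, between the separate, relaxed molecules of the two sides. Then I write a reaction energy of -19.7 kcal/mol at B3LYP-D3(BJ)/def2-TZVP//B3LYP-D3(BJ)/def2-SVP in the gas phase, in electronic energy, between the separate, relaxed molecules of the two sides. The last entry is a reaction energy of -29.6 kcal/mol at ωB97M-V/def2-TZVP//B3LYP-D3(BJ)/def2-SVP in the gas phase, in electronic energy, between the separate, relaxed molecules of the two sides.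

Back to the barrier, now as shifts against the level of the geometries. I keep the order of levels.

Going from B3LYP-D3(BJ)/def2-SVP to B3LYP/6-31G(d)//B3LYP-D3(BJ)/def2-SVP, in electronic energy in the gas phase, raises the barrier, counted from the separated molecules, by 8.7 kcal/mol. Next basis set: going from B3LYP-D3(BJ)/def2-SVP to B3LYP-D3(BJ)/def2-TZVP//B3LYP-D3(BJ)/def2-SVP, in electronic energy in the gas phase, raises the barrier, counted from the separated molecules, by 5.7 kcal/mol. And for the remaining level, going from B3LYP-D3(BJ)/def2-SVP to ωB97M-V/def2-TZVP//B3LYP-D3(BJ)/def2-SVP, in electronic energy in the gas phase, raises the barrier, counted from the separated molecules, by 7.0 kcal/mol.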